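`CCC[C@@:9]1(C)[CH2:1][C:6](=O)[O:2]1>>CCC[C:9](C)=[CH2:1].O=[C:6]=[O:2]`

`C[C@@:9]1(c2cc(F)cc(F)c2)[CH2:1][C:6](=O)[O:2]1>>C[C:9](c1cc(F)cc(F)c1)=[CH2:1].O=[C:6]=[O:2]`

Read from left to right, both reactions drawn here are of one class: each is a loss of carbon dioxide from a beta-lactone ([2+2] cycloreversion to an alkene).

What stays the same in both reactions is the ring and what happens to it. Each starting molecule is a beta-lactone, a four-membered ring of three carbons and one oxygen. Going round that ring, C9 is bonded to the methylene carbon C1, C1 to the carbonyl carbon C6, C6 to the ring oxygen O2, and O2 back to C9. C9 also carries a methyl group in both reactions. Two ring bonds break, C1-C6 and C9-O2, and no new bond forms between atoms that were apart. C1-C9 rises to a double bond, and so does O2-C6. The one thing changed is the second group on C9. In the propyl member it is a straight three-carbon chain; in the 3,5-difluorophenyl member it is a benzene ring with fluorine at both meta positions, joined to C9 through a ring carbon. In each member the group sits directly on C9, an atom whose bond to O2 breaks, and it stays there. The products are carbon dioxide, made of C6, O2 and the carbonyl oxygen, and an alkene with C1 as its methylene end and C9 holding the methyl and the changed group.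

All barriers here are electronic energies from one level, B3LYP-D3(BJ)/def2-SVP; at 1.0 kcal/mol or less a gap counts as too close to call; the energies in both media rest on the geometries optimised in the gas phase; the two barriers have the same kind of zero: the reactant at its lowest located minimum.

The propyl member comes to a barrier of 33.5 kcal/mol in the gas phase, the 3,5-difluorophenyl member to one of 32.5 kcal/mol; at 1.0 kcal/mol apart the two are too close to call.

In a conductor-like polarizable continuum model of acetonitrile the barrier is 28.9 kcal/mol for the propyl member and 26.7 kcal/mol for the 3,5-difluorophenyl member; the gap is 2.2 kcal/mol, and the lower barrier is the 3,5-difluorophenyl member's.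

The barriers move by -4.6 kcal/mol for the propyl member and by -5.8 kcal/mol for the 3,5-difluorophenyl member between the gas phase and the conductor-like model of acetonitrile: the gap (the 3,5-difluorophenyl member's barrier less the propyl member's) goes from -1.0 kcal/mol to -2.2 kcal/mol and so moves by 1.2 kcal/mol.

Among 196 counted pairs that 106 reactions of the class form, 4.3 kcal/mol is the median size of a barrier's move and 1.4 kcal/mol that of a gap's; eight of ten gaps move by 3.1 kcal/mol or less; 151 of the pairs have a gap that is called in the gas phase: in the conductor-like model of acetonitrile the order is kept in 140 of these, turned round in none and too close to call in 11; this pair is among those counted.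

For a further pair of this class, the gap in the gas phase carries over to the conductor-like model of acetonitrile as it is, within 3.1 kcal/mol in eight cases of ten; a barrier by itself moves by 4.3 kcal/mol in the median, at least twice as far as a gap (1.4 kcal/mol); these numbers are on the change of medium alone, not on how true the continuum model is.

This pair's own move of the gap, 1.2 kcal/mol, lies within the 3.1 kcal/mol that covers eight cases of ten; and an order that cannot be called in the gas phase is called in the conductor-like model of acetonitrile: the lower barrier is the 3,5-difluorophenyl member's.

How often such an estimate holds was counted on some computed cases of the class; for further cases it may hold less often.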